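`FC(F)(F)c1cccc([C:3]2=[CH:9][CH2:1][N:5]=[N:7][CH2:4]2)c1`

Two bonds have to break: C1-N5 and C4-N7. The ring of `FC(F)(F)c1cccc([C:3]2=[CH:9][CH2:1][N:5]=[N:7][CH2:4]2)c1` has six atoms. C1 carries N5, C4 carries N7, and N5 and N7 are joined by a double bond. C3 bears a phenyl ring with a trifluoromethyl group. As the two carbon-nitrogen bonds go, C1-C9 rises to a double bond and C3-C4 rises to a double bond, while C9-C3 drops to a single bond. N7-N5 becomes the triple bond of `N#N`, and the carbon skeleton leaves as `C=CC(=C)c1cccc(C(F)(F)F)c1`. As drawn, from left to right, this step is a retro-Diels-Alder loss of dinitrogen from a 3,6-dihydropyridazine to a diene.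

Where do the structures of this step come from? The saddle point and the minima on both sides were optimised at B3LYP-D3(BJ)/def2-SVP in the gas phase, and each other level here is a single point on those geometries. How high is the barrier, what does the reaction energy come to, and how far do these numbers differ from level to level?

Unless something else is named, an energy here is an electronic energy at B3LYP-D3(BJ)/def2-SVP in the gas phase, and a barrier is counted from the reactant at its lowest located minimum. For the loss of the nitrogen from the ring, the calculation finds a 9.9 kcal/mol barrier in electronic energy above the reactant at its lowest located minimum at B3LYP-D3(BJ)/def2-SVP in the gas phase. The whole step from the ring to its two products has a reaction energy in electronic energy between the separate, relaxed molecules of the two sides at B3LYP-D3(BJ)/def2-SVP in the gas phase that comes to -29.8 kcal/mol.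

Two other levels exchange the basis set alone. What do they make of the same structures? The first of them yields a 9.1 kcal/mol barrier in electronic energy above the reactant at its lowest located minimum at B3LYP-D3(BJ)/6-31G(d)//B3LYP-D3(BJ)/def2-SVP in the gas phase. For the step as a whole it has a reaction energy in electronic energy between the separate, relaxed molecules of the two sides at B3LYP-D3(BJ)/6-31G(d)//B3LYP-D3(BJ)/def2-SVP in the gas phase that comes to -28.6 kcal/mol. What is the shift in the barrier? Set against B3LYP-D3(BJ)/def2-SVP, B3LYP-D3(BJ)/6-31G(d)//B3LYP-D3(BJ)/def2-SVP moves the barrier, counted from the reactant at its lowest located minimum, by 0.8 kcal/mol, which counts as about the same, both in electronic energy in the gas phase.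

The second basis set of this pair brings an 8.1 kcal/mol barrier in electronic energy above the reactant at its lowest located minimum at B3LYP-D3(BJ)/def2-TZVP//B3LYP-D3(BJ)/def2-SVP in the gas phase. The step then has a reaction energy in electronic energy between the separate, relaxed molecules of the two sides at B3LYP-D3(BJ)/def2-TZVP//B3LYP-D3(BJ)/def2-SVP in the gas phase that comes to -36.0 kcal/mol. And the shift? Set against B3LYP-D3(BJ)/def2-SVP, B3LYP-D3(BJ)/def2-TZVP//B3LYP-D3(BJ)/def2-SVP lowers the barrier, counted from the reactant at its lowest located minimum, by 1.7 kcal/mol, both in electronic energy in the gas phase.

Two further levels keep the basis set and exchange the functional. What do they say of this one saddle point? The first of these two places it at a 13.9 kcal/mol barrier in electronic energy above the reactant at its lowest located minimum at PBE0-D3(BJ)/def2-SVP//B3LYP-D3(BJ)/def2-SVP in the gas phase. For the two sides of the step it reports a reaction energy in electronic energy between the separate, relaxed molecules of the two sides at PBE0-D3(BJ)/def2-SVP//B3LYP-D3(BJ)/def2-SVP in the gas phase that comes to -21.7 kcal/mol. Set against B3LYP-D3(BJ)/def2-SVP, PBE0-D3(BJ)/def2-SVP//B3LYP-D3(BJ)/def2-SVP raises the barrier, counted from the reactant at its lowest located minimum, by 4.1 kcal/mol, both in electronic energy in the gas phase.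

The second functional of this pair yields a 15.5 kcal/mol barrier in electronic energy above the reactant at its lowest located minimum at ωB97X-D/def2-SVP//B3LYP-D3(BJ)/def2-SVP in the gas phase. Its figure for the two sides is a reaction energy in electronic energy between the separate, relaxed molecules of the two sides at ωB97X-D/def2-SVP//B3LYP-D3(BJ)/def2-SVP in the gas phase that comes to -27.9 kcal/mol. Set against B3LYP-D3(BJ)/def2-SVP, ωB97X-D/def2-SVP//B3LYP-D3(BJ)/def2-SVP raises the barrier, counted from the reactant at its lowest located minimum, by 5.6 kcal/mol, both in electronic energy in the gas phase.

One level remains, and it exchanges functional and basis set at once. What does it give for the same structures? Its single point brings an 11.6 kcal/mol barrier in electronic energy above the reactant at its lowest located minimum at M06-2X/6-311+G(d,p)//B3LYP-D3(BJ)/def2-SVP in the gas phase. The ring and its products stand apart by a reaction energy in electronic energy between the separate, relaxed molecules of the two sides at M06-2X/6-311+G(d,p)//B3LYP-D3(BJ)/def2-SVP in the gas phase that comes to -35.1 kcal/mol. Set against B3LYP-D3(BJ)/def2-SVP, M06-2X/6-311+G(d,p)//B3LYP-D3(BJ)/def2-SVP raises the barrier, counted from the reactant at its lowest located minimum, by 1.7 kcal/mol, both in electronic energy in the gas phase.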